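Seeing the structures, the forecaster thought of the chlorine-bearing ring carbon as the place of attack: `c1(CO/N=C/c2c(n(-c3ccccc3)nc2C)Sc2ccc(cc2)F)[c:4]([Cl:3])n(nc1C)-c1ccc(cc1)Cl.C[NH:9]C>>c1cc(-n2nc(c(c2Sc2ccc(cc2)F)/C=N/OCc2[c:4](n(-c3ccc(Cl)cc3)nc2C)[NH+:9](C)C)C)ccc1.[Cl-:3]`.

What happens here is an attack of a neutral amine on a chlorine-bearing heteroaryl carbon.

The drawing shows a substrate with two five-membered rings, each holding two nitrogens. The chlorine stands on C4 of one of them, and N9 of the dimethylamine carries one hydrogen. In the drawn product C4 bears N9, which keeps its hydrogen and has a positive charge, and the chlorine has left as chloride. C4-N9 forms and C4-Cl3 breaks in the same step.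

The forecaster reasoned that charge would have to separate as the neutral amine attacked. It reasoned that only the attraction between the developing charges could offset that cost. The forecaster judged the ring poorly activated. It reasoned that the ring lacked any nitro, cyano or acyl group. Its methyl and iminooxymethyl neighbours were thought to be weak influences. The forecaster expected only modest help from the chlorophenyl group on the ring nitrogen. The forecaster concluded that the amine would face a hard climb. It reasoned that the leaving group would have to be substantially ionised before such a ring could accept the amine. The C4-Cl3 bond should therefore be clearly stretched at the saddle point. The forecaster expected C4-N9 to be fairly short there.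

The next question is how hard the step is in the calculation. The scale is gas-phase electronic energy, from the complex of the two partners, except where stated. Energies and coordinates were taken from OrbMol v2, a neural network potential.

The step shows a barrier of 29.8 kcal/mol. The blind guess of 43.0 kcal/mol for the barrier came out 13.2 kcal/mol too high. For the two sides of the reaction, the computation shows a reaction energy of 4.0 kcal/mol, from one end of the path to the other, the products lying together as an ion pair. The path was traced from a single initial conformer.

Now the geometry, bond by bond. Wiberg bond orders and charges are from GFN2-xTB. For the new bond, the product has C4-N9 measuring 1.46 Å at the end of the path. The calculation then shows a C4-N9 bond order of 0.53 in the transition structure and a C4-N9 distance of 1.76 Å in the transition structure. The guess of 1.70 Å for C4-N9 came out 0.06 Å too short.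

The bond to chlorine shows C4-Cl3 of length 1.71 Å at the reactant end. Beside that value the computed structure has a C4-Cl3 bond order of 0.79 in the transition state and a C4-Cl3 distance of 1.89 Å at the saddle point. The guess of 2.30 Å for C4-Cl3 ended up 0.41 Å too long. The potential approximates ωB97M-V in def2-TZVPD. A correction fitted to DFT on like steps lowered the energy of the saddle point by three tenths of a kcal/mol.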